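`C[C@@:5]1([CH:3]=O)[CH:8]=[CH:6][CH:2]=[C:1]1C1CCCC1>>C[C:5]1=[CH:8][CH:6]=[CH:2][C@:1]1(C1CCCC1)[CH:3]=O`

`C[C@:5]1([CH:3]=O)[CH:8]=[CH:6][CH:2]=[C:1]1c1ccc([N+](=O)[O-])cc1>>C[C:5]1=[CH:8][CH:6]=[CH:2][C@@:1]1(c1ccc([N+](=O)[O-])cc1)[CH:3]=O`

The pair shown is made of two reactions of a single class: from left to right as drawn, a [1,5]-sigmatropic shift of an acyl group around a cyclopentadiene ring each time.

In both reactions the same frame stands on each side: a five-membered carbon ring that carries a methyl group, a formyl group and one other group. On the left-hand side of the cyclopentyl member and of the 4-nitrophenyl member alike, C5 is the ring carbon that bears the methyl group and the formyl group, whose carbon is C3. The ring there has its double bonds between C1 and C2 and between C6 and C8. On the right-hand side the formyl group stands on C1, and the methyl group remains on C5. Between the two sides, C3-C1 forms and C3-C5 breaks. C5-C8 rises to a double bond, and C2-C6 rises to a double bond. C1-C2 drops to a single bond, and C6-C8 drops to a single bond. The one group that is changed from one member to the other is the group on C1: a cyclopentyl ring in the cyclopentyl member, and a benzene ring with a nitro group para to the link to C1 in the 4-nitrophenyl member. On the left-hand side this group sits on C1, the atom at which C3-C1 forms, and C1 is the ring neighbour of C5, the atom at which C3-C5 breaks. On the right-hand side it sits on C1 as well, beside the formyl group on that same carbon.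

One definition serves both members: right-hand side less left-hand side, taken between the reactant and the product, each at its lowest located minimum; which member has the lower, that is the more negative, reaction energy is said only for differences above 1.0 kcal/mol; the structures of reactants and products were optimised once, at B3LYP-D3(BJ)/def2-SVP, and both levels use them; the four reaction energies are electronic energies, computed for the gas phase.

At B3LYP/def2-SVP, 0.3 kcal/mol is computed as the reaction energy of the cyclopentyl member, 5.4 kcal/mol as that of the 4-nitrophenyl member: a difference of 5.1 kcal/mol, and the cyclopentyl member lies lower.

Taken at B3LYP-D3(BJ)/def2-SVP, the reaction energy is -0.9 kcal/mol in the cyclopentyl member's case and 4.9 kcal/mol in the 4-nitrophenyl member's, so that the cyclopentyl member lies 5.8 kcal/mol lower.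

The difference, the 4-nitrophenyl member's reaction energy less the cyclopentyl member's, is what a formal exchange would cost or give: the 4-nitrophenyl member's reaction forwards together with the cyclopentyl member's backwards.

As the level changes, the cyclopentyl member's reaction energy shifts by -1.2 kcal/mol, the 4-nitrophenyl member's by -0.5 kcal/mol; with its sign, the difference is +5.1 kcal/mol before and +5.8 kcal/mol after the change, 0.7 kcal/mol apart.

For 155 pairs from 129 reactions of the class, by size, reaction energies shift by 0.9 kcal/mol in the median and differences change by 0.3 kcal/mol; eight in ten differences change by no more than 0.8 kcal/mol; ranking is possible at B3LYP/def2-SVP for 77 pairs: at B3LYP-D3(BJ)/def2-SVP the ranking comes out the same in 66, opposite in none, too close to call in 11; this pair was itself counted.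

For a pair of the class that was not counted, carry the difference at B3LYP/def2-SVP over unchanged; eight times out of ten the difference at B3LYP-D3(BJ)/def2-SVP lies within 0.8 kcal/mol of that; the lower member stays the lower in 66 of 77 pairs that can be ranked; the 0.3 kcal/mol of a difference compares with 0.9 kcal/mol for a reaction energy on its own: at least double; the counts compare one setting with the other and give no verdict on either level.

In this pair the difference changes by 0.7 kcal/mol, within the rule's 0.8 kcal/mol; the ranking is the same both times: the cyclopentyl member lies lower at B3LYP/def2-SVP and at B3LYP-D3(BJ)/def2-SVP.

How often such an estimate holds was counted on some computed cases of the class; for further cases it may hold less often.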